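How high is the barrier of this step, and how long are the two changing bonds at its transition state?

Let us begin with what the forecaster could see, and what it could not. It saw the structures and the bonds that change, and it saw no number of the calculation. Here is the step as drawn: `CN1CC[C@@]2(CC[CH:2]=[C:8]2[O:1][CH2:5][CH:9]=[CH2:7])[C@@]21c1cc(C)ccc1NC2=O>>[C:8]1([C@]2(CCN(C)[C@@]32C(=O)Nc2c3cc(C)cc2)CC[C@@H:2]1[CH2:7][CH:9]=[CH2:5])=[O:1]`.

Read the reactant with me. C8 and C2 are joined by a double bond inside a five-membered ring, and C8 also carries O1. O1 is bonded to C5, and the chain of C5, C9 and C7 ends in a double bond between C9 and C7. The other ring neighbour of C8 is the spiro carbon. In the product C7 is bonded to C2, O1 is a carbonyl oxygen on C8, C8-C2 and C7-C9 have dropped to single bonds, and the new double bond lies between C9 and C5. So C7-C2 forms and C5-O1 breaks.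

Read left to right, the step is the Claisen rearrangement of an allyl enol ether.

Now the forecast. The forecaster reasoned that the new carbonyl group should make the step strongly exothermic. It expected an early, loose transition state, with bond breaking ahead of bond making. The forecaster argued that alkyl substitution at C8 should help slightly. It expected the rigid ring around C2 and the spiro centre beside C8 to work against that help. The forecaster concluded that these effects should roughly cancel, and that the barrier should come out a small step below that of an unsubstituted allyl vinyl ether. The forecaster expected C5-O1 to be clearly stretched at the saddle point, and it expected C7-C2 to remain long there.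

Now for the calculation. Energies are gas-phase electronic energy, measured from the reactant-side minimum. Coordinates and energies come from OrbMol v2, which is a neural network potential.

Let us take the energy first. This step has a reaction energy of -19.5 kcal/mol from one end of the path to the other. How high is the climb? The computation yields a barrier that comes to 30.2 kcal/mol. The blind guess of 28.0 kcal/mol for the barrier ended up 2.2 kcal/mol too low. The path was followed from a single starting conformer.

For the geometry of the saddle point we need one convention: GFN2-xTB gave the Wiberg bond orders. Look at the enol part around C8, where the saddle point has a bond order of 1.43 for C8-C2 at the saddle point and a bond order of 1.38 for O1-C8. On the allyl side it has a bond order of 1.36 for C9-C5 and a bond order of 1.53 for C7-C9. The two bonds drawn as forming and breaking carry a bond order of 0.35 for C7-C2 and a bond order of 0.48 for C5-O1.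

Now the lengths, bond by bond. For the bond that breaks, the optimised structures have C5-O1 of length 1.42 Å at the reactant end of the path and a C5-O1 distance of 1.85 Å in the transition state. The guess of 1.95 Å for C5-O1 ended up 0.10 Å too long. For the bond that forms, the computed structures have C7-C2 measuring 1.54 Å in the path's last minimum and a C7-C2 distance of 2.18 Å in the transition structure. The guess of 2.30 Å for C7-C2 proved 0.12 Å too long. The potential imitates ωB97M-V with def2-TZVPD. The energy of the saddle point was lowered by three tenths of a kcal/mol, to match DFT on similar steps.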